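`c1c(-c2cc(OC)c3OC[CH2:5][N:3]([CH2:1]c3c2)[C:4]([N:6](C)C)=[O:2])ccc(c1Cl)OC`

A: Two benzene rings are joined by a single bond. The outer ring carries a chlorine and a methoxy group on neighbouring carbons. The inner ring carries a methoxy group and shares an edge with a seven-membered ring, which holds a ring oxygen on the aromatic side and nitrogen N3 between methylenes C1 and C5. `c1c(-c2cc(OC)c3OC[CH2:5][N:3]([CH2:1]c3c2)[C:4]([N:6](C)C)=[O:2])ccc(c1Cl)OC`

B: The moving part hangs on N3: it is the bond C4-N3, where carbonyl carbon C4 also carries O2 and the dimethylamino nitrogen N6. The motion is a turn around the carbon-nitrogen bond of a urea.

A: Which method stands behind the numbers to come?

B: A neural network potential named OrbMol v2 provided energies and geometries.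

A: Then the forecast first, made blind from the drawing.

B: The forecaster began from the two donors on one carbonyl: N3 and N6 shared it, each nitrogen got only part of the resonance, and the partial double bond looked weaker than in an amide. Crowding seemed to lower the barrier further, since the groups on N3 pressed against the methyls on N6 and left the starting minimum already twisted and somewhat pyramidal. At the transition state the forecaster pictured N3 perpendicular to the carbonyl plane and strongly pyramidal, its lone pair no longer feeding C4, while N6 donated harder and its bond to C4 shortened. Relief of strain and that extra donation kept the barrier modest in the forecaster's view, with nothing around the molecule to favour the polar planar form. The axis was pictured stretching toward a normal single bond between nitrogen and a carbonyl carbon. The end states differed only in which ring methylene, benzylic C1 or aliphatic C5, sat beside O2, and with the aryl group one atom beyond C1, the forecaster judged the benzylic side slightly bulkier, happier beside the small oxygen, which made the end state marginally higher.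

A: And the path itself, from the starting minimum?

B: Barriers count from the starting minimum, in gas-phase electronic energy, save where noted. The path crosses a saddle point 6.0 kcal/mol above the start in electronic energy. The path was followed from one starting conformer. The forecast of 8.0 kcal/mol for the barrier in electronic energy turned out 2.0 kcal/mol too high. The thermal treatment gives a free energy barrier of 6.2 kcal/mol at 298 K (low modes treated after Grimme).

A: What was the method fitted to?

B: The potential stands in for ωB97M-V with def2-TZVPD.

A: How do the two ends compare?

B: The end lies 1.2 kcal/mol below the start in electronic energy. The forecast of 0.3 kcal/mol for the end minus the start in electronic energy came out 1.5 kcal/mol too high. In free energy at 298 K, the end minus the start is -0.8 kcal/mol. The end state faces a barrier of 7.2 kcal/mol in electronic energy for the way back.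

A: Which groups change places?

B: C1 and C5 trade places: C1 is on the side of O2 before the turn, C5 after the turn. The torsion angle O2-C4-N3-C5 moves from about 145° through 64° at the transition state to about 5°. Before the turn the dihedral angle O2-C4-N3-C1 is about -10°, at the transition state -60°, after the turn about -150°. At the saddle point both groups on N3 lean toward O2, one on each face of the carbonyl plane.

A: And the axis?

B: C4-N3 moves from 1.38 Å through 1.44 Å at the saddle point to 1.38 Å. On the axis at the transition state the forecaster said 1.45 Å, which is 0.01 Å too long. C4-O2 stays at 1.22 Å throughout.

A: What happens at the two nitrogens?

B: The angle sum at N3 is 354° before the turn, about 335° at the saddle and 354° after the turn. Before the turn C4-N6 is 1.39 Å, at the saddle point 1.35 Å, after the turn 1.38 Å. A turn about C4-N6 comes with the motion.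

A: Is there a second route for this bond?

B: Only one of the two ways over the top was calculated.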